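Which bonds change in this step? Look at the drawing. `Fc1cccc2c1OC[C@H](c1ccccc1)[C:3]2=[O:2].[RuH2:6]<-1<-2(<-[NH:1](CC[P]1(C(C)C)C(C)C)CC[P]2(C(C)C)C(C)C)<-[C-]#[O+]>>Fc1cccc2c1OC[C@H](c1ccccc1)[C@@H:3]2[O-:2].[RuH+:6]<-1<-2(<-[P](C(C)C)(CC[NH:1]2CC[P]1(C(C)C)C(C)C)C(C)C)<-[C-]#[O+]`. As drawn, C3-H6 forms, and Ru6-H6 breaks. In kind, the step is a hydride transfer from ruthenium to a carbonyl carbon, which gives an ion pair. What sits on the metal? In the starting complex Ru6 bears carbon monoxide and an amine pincer with two diisopropylphosphino arms. Ru6 also holds H6 and a further hydride. In the drawing an arrow marks a bond for which the ligand gives both electrons. At the start the two molecules make up a single complex. Both energies and geometries were obtained with OrbMol v2, which is a neural network potential. In the partner, C3 carries O2 and sits in a ring with an ether oxygen, that ring is fused to a benzene ring bearing fluorine, and a phenyl group sits on the carbon next to C3.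

The forecaster saw the drawing, the kind of step, the method and a note on the starting form, and no number. The forecaster judged H6 loose and rich in electrons, and it reasoned that the metal stood ready for an open site. It expected H1 to hold O2 by a hydrogen bond from the start and to tighten as charge built on O2, and it took this as the main support of the saddle point and of the end, which made the step outer-sphere and fairly easy. It then weighed the aryl ketone: it reasoned that addition gave up conjugation with the ring, that the ring oxygen donated weakly, that the fluorine pulled mildly and that the phenyl-bearing carbon hindered the approach, and it judged the barrier modest. It saw the end as a pair of opposite charges, a cationic metal fragment with an open site and an alkoxide, and it expected strong ion pairing to offset most of the cost of pulling charge apart, which left the step slightly uphill. It reasoned that an uphill step put the saddle point somewhat late, with Ru6-H6 stretched and C3-H6 well closed.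

What did the calculation find? How far has H6 travelled? C3-H6 is 1.59 Å at the transition state, and at the transition state Ru6-H6 reads 1.78 Å. On C3-H6 in the transition structure the forecaster named 1.58 Å, which is 0.01 Å too short. The forecast of 1.90 Å for Ru6-H6 at the saddle proved 0.12 Å too long. What about H1? O2···H1 is 1.87 Å at the saddle point, and N1-H1 is 1.03 Å at the saddle. At the saddle point the angle N1-H1-O2 comes to 151°. And the carbonyl? At the transition state O2-C3 comes to 1.25 Å, and the angle Ru6-H6-C3 measures 147° in the transition structure. Ru6-N1 is 2.18 Å at the saddle point. No bond lengths are given for the start and the end, as too few were checked. At the end H6 still bridges to Ru6, a contact that is not drawn. H1 stays on N1, and at the end it holds O2 in an ion pair, and its own move was not followed.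

OrbMol v2 imitates ωB97M-V/def2-TZVPD, and a small network taught at that level on like steps corrected its electronic energies. Zero-point energy is left out of the electronic energies, and a hydrogen moves in this step. How tall is the barrier? Counting starts at the first minimum, with gas-phase electronic energy. The step needs a climb of 8.7 kcal/mol to the saddle point. The start is one located arrangement of the partners, in one conformer, which need not be the lowest. The guess of 9.0 kcal/mol for the barrier turned out 0.3 kcal/mol too high. And the end? The second minimum sits 5.5 kcal/mol above the first. The guess of 5.0 kcal/mol for end minus start came out 0.5 kcal/mol too low. The earlier and later steps of the cycle were not calculated.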